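The forecaster could see two drawings and the list of bonds that change; it could see no energy, no distance and no geometry from any calculation. The starting material is `C[c:7]1[cH:3]o[c:1](N)[n:5]1`, a five-membered ring holding one oxygen and one nitrogen, with an amino group on C1 and a methyl group on C7. The product is `CC1=NC2(N)OC12`. With the labels in place the step reads `C[c:7]1[n:5][c:1](N)o[cH:3]1>>C[C:7]1=[N:5][C:1]2(N)O[CH:3]21`. C1 and C3 are the two carbons on either side of the ring oxygen. When C1-C3 forms, these two carbons and the oxygen make a three-membered ring, and C1, C3, C7 and N5 make a four-membered ring fused to it. In the product drawing C7 and N5 share the one remaining double bond. No atom leaves and none arrives.

From these drawings the forecaster reasoned that the stabilisation of the flat ring would be given up while two small fused rings are built. It expected the product to lie well above the starting material, and it reasoned that the barrier should then be larger still. The forecaster thought the amino group on C1 could take a small amount off that barrier. The methyl group on C7 was expected to change nothing of note. On geometry, the forecaster argued that a step with so costly a product should have a transition state looking like that product. The ring would already be puckered there and the new bond would be mostly closed. It guessed a high barrier, a late transition state and a C1-C3 distance set accordingly.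

Now to the calculation, beginning with the geometry. The reacting atoms C1 and C3 form a ring of three atoms with the spectator oxygen at the saddle point, while the bonds that change make up the four-membered ring of C1, C3, C7 and N5, and the path has a single stage. The optimised saddle point has C1-C3 at 1.73 Å at the transition state, with a single imaginary frequency of 783i cm-1 for the motion across it. On that distance, the blind forecast of 1.85 Å for C1-C3 at the transition state was 0.12 Å too long, which counts as a hit. For reference, the finished bicycle shows C1-C3 at 1.47 Å at the product end of the path.

How far has the bonding come at that point? A word on terms: by bond order is meant the Wiberg bond order in the IAO basis, by charge the IAO charge, at B3LYP-D3(BJ)/def2-SVP. The new bond shows a C1-C3 bond order of 0.47 at the transition state, and C1-C3 stands at 48% of its change in bond order. Around the ring the saddle point carries a C7-C3 bond order of 1.14, a C7-N5 bond order of 1.58 and a C1-N5 bond order of 0.98. The two carbons that join can also be read by their charges. C3 goes from a charge of -0.06 e on C3 at the reactant end of the path to a charge of -0.24 e on C3 at the transition state. C1 goes from a charge of 0.41 e on C1 at the reactant end of the path to a charge of 0.53 e on C1 at the transition state. As for where the saddle point sits along the path, the blind forecast that the transition state would be late does not hold: this is a central transition state.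

That leaves the energies, and the convention comes once: what follows is electronic energy at ωB97M-V/def2-TZVP on geometries from B3LYP-D3(BJ)/def2-SVP in the gas phase wherever nothing else is named, with each barrier counted from the minimum at the reactant end of the path. The calculation places the bicycle at a reaction energy of 69.7 kcal/mol in electronic energy between the minima at the two ends of the path at ωB97M-V/def2-TZVP//B3LYP-D3(BJ)/def2-SVP in the gas phase. The climb to the saddle point comes out as a barrier in electronic energy above the minimum at the reactant end of the path at ωB97M-V/def2-TZVP//B3LYP-D3(BJ)/def2-SVP in the gas phase that comes to 82.0 kcal/mol. The blind forecast of 60.0 kcal/mol for the barrier in electronic energy above the minimum at the reactant end of the path at ωB97M-V/def2-TZVP//B3LYP-D3(BJ)/def2-SVP in the gas phase was 22.0 kcal/mol too low.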